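`[BH3-:3][NH3+:5].COc1cccc([C:2](C(F)(F)F)=[O:7])c1`

Both reactions use the same boron-nitrogen compound, `[BH3-:3][NH3+:5]`, and both pass two of its hydrogens to a ketone that carries a trifluoromethyl group. Two bonds form, H5-O7 and H3-C2; two break, H5-N5 and B3-H3; and C2-O7 drops to a single bond. On the boron side each reaction leaves `BN`, and on the ketone side an alcohol: `COc1cccc([C@H:2]([OH:7])C(F)(F)F)c1` and `O[C@H](c1ccccc1Cl)C(F)(F)F`.

What changes is the aryl group on C2. One ketone, `COc1cccc([C:2](=[O:7])C(F)(F)F)c1`, has the 3-methoxyphenyl group; the other, `[O:7]=[C:2](c1ccccc1Cl)C(F)(F)F`, has the 2-chlorophenyl group. In each case the ring stands directly on a reacting atom, C2, which gains a bond to the former H3. Chlorine stands ortho to the ring's link to C2, and methoxy stands meta to it.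

How high is the barrier with each ring? How far has each bond come at the transition state? And where does each reaction end?

Barriers are counted from the separated molecules; unless something else is named they are given in electronic energy, in the gas phase, at ωB97M-V/def2-TZVP//B3LYP-D3(BJ)/def2-SVP. Between the two rings, from the 3-methoxyphenyl member to the 2-chlorophenyl member the barrier in electronic energy above the separated molecules at ωB97M-V/def2-TZVP//B3LYP-D3(BJ)/def2-SVP in the gas phase goes down by 3.3 kcal/mol, from 2.9 kcal/mol to -0.4 kcal/mol.

Now the transition states, one bond at a time. By bond order is meant the Wiberg bond order in the IAO basis, at B3LYP-D3(BJ)/def2-SVP. The ring sits on C2, and the bond forming at C2 is H3-C2. The bond to set against it is H5-N5. At the transition state of the 3-methoxyphenyl member, H5-N5 is less advanced than H3-C2, and at the transition state of the 2-chlorophenyl member, H5-N5 is less advanced than H3-C2.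

The hydrogen arriving at C2 comes from boron, and the next bond to look at is B3-H3. At the transition state of the 3-methoxyphenyl member, H5-N5 is less advanced than B3-H3, and at the transition state of the 2-chlorophenyl member, H5-N5 is less advanced than B3-H3.

On the oxygen side, H5 moves between nitrogen and oxygen. H5-O7 and H5-N5 are about equally far along at the transition state of the 3-methoxyphenyl member, and H5-O7 and H5-N5 are about equally far along at the transition state of the 2-chlorophenyl member. Setting the boron end against the oxygen end, at the transition state of the 3-methoxyphenyl member, B3-H3 is further along than H5-O7, and at the transition state of the 2-chlorophenyl member, H5-O7 is less advanced than B3-H3.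

How far along the path does the saddle point sit? In the calculation, the transition state is early in both members. Placing the two structures side by side, the two members are about the same in the H5-O7 distance, the H3-C2 distance, the H5-N5 distance, the B3-H3 distance, the share of its change in bond order that H5-O7 has made, the share of its change in bond order that H3-C2 has made, the share of its change in bond order that H5-N5 has made and the share of its change in bond order that B3-H3 has made, all at the transition state.

Where does each reaction end? The computed result is that the reaction energy in electronic energy between the separate, relaxed molecules of the two sides at ωB97M-V/def2-TZVP//B3LYP-D3(BJ)/def2-SVP in the gas phase for the 2-chlorophenyl member, -32.1 kcal/mol, is lower than that for the 3-methoxyphenyl member, -26.6 kcal/mol.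

One pair of barriers remains, taken at the level used for the geometries. The 3-methoxyphenyl ketone has a barrier of -3.0 kcal/mol in electronic energy above the separated molecules at B3LYP-D3(BJ)/def2-SVP in the gas phase for the 3-methoxyphenyl member. The 2-chlorophenyl ketone has a barrier of -6.4 kcal/mol in electronic energy above the separated molecules at B3LYP-D3(BJ)/def2-SVP in the gas phase for the 2-chlorophenyl member. Set side by side, the barrier in electronic energy above the separated molecules at B3LYP-D3(BJ)/def2-SVP in the gas phase for the 3-methoxyphenyl member, -3.0 kcal/mol, is higher than that for the 2-chlorophenyl member, -6.4 kcal/mol.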